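`COC[C:9]1=[C:5](C)[CH2:4][N:2]=[N:3][CH2:7]1`

Which bonds have to be made and broken among C4, C5, C9, C7, N2 and N3 is read off the labelled reaction: `COC[C:9]1=[C:5](C)[CH2:4][N:2]=[N:3][CH2:7]1>>COC[C:9]([C:5](C)=[CH2:4])=[CH2:7].[N:2]#[N:3]`. The step drawn here, read from left to right, is a retro-Diels-Alder loss of dinitrogen from a 3,6-dihydropyridazine to a diene.

The reactant `COC[C:9]1=[C:5](C)[CH2:4][N:2]=[N:3][CH2:7]1` is a six-membered ring of four carbon atoms and two nitrogen atoms. Going round the ring, N2 is doubly bonded to N3, N3 is singly bonded to the methylene carbon C7, and C7 is singly bonded to C9. C9 is doubly bonded to C5, C5 is singly bonded to the methylene carbon C4, and C4 is singly bonded to N2. C9 carries a methoxymethyl group, a methylene unit linked through oxygen to a methyl group, and C5 carries a methyl group. These two substituents therefore stand on the two atoms of the ring's carbon-carbon double bond. C4 and C7 each bear two hydrogens, and N2 and N3 bear neither hydrogen nor substituent. All formal charges are zero on both sides of the reaction.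

Two bonds break, C4-N2 and C7-N3, and these are the two ring bonds between carbon and nitrogen. Four bonds change their order: C4-C5 rises to a double bond, C9-C7 rises to a double bond, N3-N2 rises to a triple bond, and C5-C9 drops to a single bond. The ring is gone in the products. The open-chain diene `[CH2:4]=[C:5](C)[C:9](=[CH2:7])COC` has terminal methylene ends at C4 and C7, and the two nitrogen atoms make up the separate molecule `N#N`.

Both barriers count from the reactant at its lowest located minimum, at B3LYP-D3(BJ)/def2-SVP in the gas phase, with geometries and harmonic frequencies of that level; in this class one molecule passes through the saddle point. The energy that vibrations keep at absolute zero, the zero-point energy, differs between starting point and saddle point: that difference is added. The barrier goes from 11.1 kcal/mol in electronic energy to 9.4 kcal/mol with zero-point energy: by -1.7 kcal/mol. 337 reactions counted for the class: a median correction of -1.8 kcal/mol, four in five between -2.0 kcal/mol and -1.6 kcal/mol. Taking 1.8 kcal/mol off the electronic barrier of each of these reactions gave the one with zero-point energy to within 0.2 kcal/mol in at least four cases in five: the margin to keep. For this reaction the median correction gives 9.3 kcal/mol, the computed barrier 9.4 kcal/mol: a gap of 0.1 kcal/mol, inside the margin.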